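`C=N[N+:1]([C:4](=[CH2:3])[CH2-:8])=[CH2:6]`

Which bonds have to be made and broken among N1, C3, C4, C6 and C8? Write the step out and you have them in front of you: `C=N[N+:1]([C:4](=[CH2:3])[CH2-:8])=[CH2:6]>>C=N[N:1]=[CH2:6].[CH2:3]=[C:4]=[CH2:8]`. A carbon-nitrogen bond breaks and a carbon-carbon single bond becomes a double bond: this pattern the step shares with the other members of its class, steps that start from one molecule, all from a public data set, all recomputed at one level. The sorting looks at the changing bonds and at which of them share an atom, at nothing beyond in the molecule; the members hold up to 10 non-hydrogen atoms.

What is the starting molecule? You are looking at one open chain, `C=N[N+:1](=[CH2:6])[C:4](=[CH2:3])[CH2-:8]`, with no ring anywhere in it. N1 is its centre: it carries a formal positive charge and has three neighbours, namely a second nitrogen, the methylene carbon C6 through a double bond, and C4 through a single bond. That second nitrogen has a double bond to a methylene end of its own. C4 carries two carbons: C3, a methylene end held by a double bond, and C8, a methylene end held by a single bond and bearing a formal negative charge. Which bond breaks? N1-C4 is the one bond that breaks, and no bond forms between atoms that were unbonded. C4-C8 rises to a double bond. What do you have at the end? Two neutral molecules where you had one. In `[CH2:3]=[C:4]=[CH2:8]`, C4 bears two double bonds, to C3 and to C8, and C8 is uncharged. In `C=N[N:1]=[CH2:6]`, N1 is uncharged and has two neighbours, the second nitrogen and C6.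

The two barriers told here count from the minimum at the reactant end of the path; in this class one molecule passes through the saddle point; all at B3LYP-D3(BJ)/def2-SVP in the gas phase, the geometries and harmonic frequencies too. At absolute zero the vibrations still hold energy, the zero-point energy; its change up to the saddle point corrects the electronic barrier. A correction of -1.0 kcal/mol leads from this step's barrier of 4.9 kcal/mol in electronic energy to 3.9 kcal/mol with zero-point energy. 74 of this class's steps give a median correction of -1.1 kcal/mol; their middle four fifths span -1.4 kcal/mol to -0.7 kcal/mol; the step told here lies inside that range. The rule to carry over: electronic barrier less 1.1 kcal/mol gives the barrier with zero-point energy, within 0.4 kcal/mol for at least four in five counted steps. Tried on this step: 4.9 kcal/mol with 1.1 kcal/mol taken off comes to 3.8 kcal/mol; the calculation gives 3.9 kcal/mol: 0.1 kcal/mol off, inside the margin.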